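In the nitrile oxide `FC(F)(F)[C:2]#[N+:5][O-:7]` the carbon C2 carries a trifluoromethyl group and is joined through N5 to the terminal oxygen O7, which bears the formal negative charge. In the quinone `O=C1C=CC(=O)[CH:6]=[C:8]1Cl` the ring carbon C8 carries chlorine, its neighbour C6 carries hydrogen, and each of the two sits next to a carbonyl group. C2-C8 forms and O7-C6 forms in the same step, which gives `O=C1C=CC(=O)[C@@H:6]2[O:7][N:5]=[C:2](C(F)(F)F)[C@:8]12Cl`. The reacting atoms make up a ring of five atoms at the transition state. C8-C6 drops to a single bond, C2-N5 drops from a triple to a double bond, and C8 becomes a quaternary centre bearing chlorine.

The forecaster reasoned that the trifluoromethyl group drains electron density from the dipole. It reasoned that the quinone double bond, with two carbonyl groups and a chlorine beside it, lacks electron density as well. Neither partner was expected to serve as the donor, so the barrier should lie somewhat above what nitrile oxide additions commonly need. The closeness of chlorine and the trifluoromethyl-bearing carbon was expected to add a further amount. For the reaction energy the forecaster argued that two new sigma bonds in place of two pi bonds should release energy. It thought that the lost conjugation of the quinone would take some of that release back.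

A convention comes before any energy: the level is ωB97M-V/def2-TZVP//B3LYP-D3(BJ)/def2-SVP in the gas phase and the energies are given in electronic energy, unless something else is named; a barrier is counted from the separated molecules. For the saddle point the calculation finds a barrier of 14.4 kcal/mol in electronic energy above the separated molecules at ωB97M-V/def2-TZVP//B3LYP-D3(BJ)/def2-SVP in the gas phase. The blind forecast of 13.0 kcal/mol for the barrier in electronic energy above the separated molecules at ωB97M-V/def2-TZVP//B3LYP-D3(BJ)/def2-SVP in the gas phase came out 1.4 kcal/mol too low, which counts as a hit. On the energy of the whole step, the blind forecast of -33.0 kcal/mol for the reaction energy in electronic energy between the separate, relaxed molecules of the two sides at ωB97M-V/def2-TZVP//B3LYP-D3(BJ)/def2-SVP in the gas phase came out 8.0 kcal/mol too high.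

The same saddle point can be quoted in other kinds of energy. Regarding zero-point energy, going from electronic energy to electronic energy with zero-point energy at B3LYP-D3(BJ)/def2-SVP in the gas phase moves the barrier, counted from the separated molecules, by 0.3 kcal/mol, which counts as about the same. As for the thermal step beyond that, going from electronic energy to enthalpy at B3LYP-D3(BJ)/def2-SVP in the gas phase moves the barrier, counted from the separated molecules, by 0.0 kcal/mol, which counts as about the same. The free energy of activation is the difference in free energy between the saddle point and the starting molecules, with the thermal and entropic terms of the vibrations, rotations and translations included. Here going from electronic energy to free energy (harmonic, 1 atm) at B3LYP-D3(BJ)/def2-SVP in the gas phase raises the barrier, counted from the separated molecules, by 14.6 kcal/mol, and the result is a barrier of 29.0 kcal/mol in free energy (harmonic, 1 atm) above the separated molecules at ωB97M-V/def2-TZVP//B3LYP-D3(BJ)/def2-SVP in the gas phase. With the low modes treated after Grimme one obtains a barrier of 29.2 kcal/mol in free energy (low modes after Grimme, 1 atm) above the separated molecules at ωB97M-V/def2-TZVP//B3LYP-D3(BJ)/def2-SVP in the gas phase. The other standard state yields a barrier of 27.1 kcal/mol in free energy (harmonic, 1 M) above the separated molecules at ωB97M-V/def2-TZVP//B3LYP-D3(BJ)/def2-SVP in the gas phase.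

The geometries can also be kept while the level is exchanged: the barrier in electronic energy above the separated molecules in the gas phase, always with the saddle point and the minima on both sides as optimised at B3LYP-D3(BJ)/def2-SVP, comes to 9.7 kcal/mol at B3LYP-D3(BJ)/def2-SVP, 8.0 kcal/mol at B3LYP-D3(BJ)/6-31G(d), 12.8 kcal/mol at M06-2X/6-31G(d), 13.7 kcal/mol at PBE0-D3(BJ)/def2-TZVP and 14.4 kcal/mol at ωB97M-V/def2-TZVP. Against the level of the geometry itself, in electronic energy in the gas phase, the change from B3LYP-D3(BJ)/def2-SVP to B3LYP-D3(BJ)/6-31G(d)//B3LYP-D3(BJ)/def2-SVP lowers the barrier, counted from the separated molecules, by 1.8 kcal/mol. With the next functional, in electronic energy in the gas phase, the change from B3LYP-D3(BJ)/def2-SVP to M06-2X/6-31G(d)//B3LYP-D3(BJ)/def2-SVP raises the barrier, counted from the separated molecules, by 3.1 kcal/mol. Finally, in electronic energy in the gas phase, the change from B3LYP-D3(BJ)/def2-SVP to PBE0-D3(BJ)/def2-TZVP//B3LYP-D3(BJ)/def2-SVP raises the barrier, counted from the separated molecules, by 4.0 kcal/mol.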